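Seeing the two structures, the forecaster reasoned that the carbonyl would take up one hydrogen of the reagent at each end. The step drawn here, read from left to right, is a transfer of two hydrogens from an amine borane to a carbonyl group. Partner A is `[BH3-:1][NH3+:4]`, which bears B1, H4, N4 and H1, and partner B is `COCC[C:5](C)=[O:6]`, which bears C5 and O6.

Note to self, keep the atoms straight. B1 and N4 are bonded to each other, with a formal minus on B1 and a formal plus on N4. H1 sits on B1 and H4 sits on N4. C5 bears a methyl group and a methoxyethyl chain, and O6 is double-bonded to it. Two bonds form, H4-O6 and H1-C5, and two break, H4-N4 and B1-H1. C5-O6 drops to a single bond. On the right stand `BN` and `COCC[C@@H](C)O`.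

Back to the reasoning from the structures. The forecaster expected the electrophilic C5 to receive H1 as a hydride and the basic O6 to receive H4 as a proton. It thought the two transfers would assist each other. The forecaster reasoned that the methoxyethyl chain and the methyl group would leave C5 a little less electrophilic than an aldehyde carbon. The forecaster thought the ether oxygen too remote to change the picture much. It expected a barrier in the middle of the range for cyclic hydrogen transfers of this kind, above an aldehyde case and short of prohibitive.

For the transition state, the forecaster pictured H1 roughly midway to C5. H4 should still stand closer to N4 and should be only partly bonded to O6. The forecaster reasoned that the proton would lag the hydride, so that H4-O6 should come out slightly longer than H1-C5. Overall the forecaster expected a central structure with partial bonds on both sides.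

Now the calculation. How high is the climb? Energies are given in free energy (low modes after Grimme, 1 atm) at ωB97M-V/def2-TZVP//B3LYP-D3(BJ)/def2-SVP in the gas phase, unless something else is named, and a barrier is counted from the complex of the two partners. The calculation gives a 17.4 kcal/mol barrier in free energy (low modes after Grimme, 1 atm) above the complex of the two partners at ωB97M-V/def2-TZVP//B3LYP-D3(BJ)/def2-SVP in the gas phase. The blind forecast of 26.0 kcal/mol for the barrier in free energy (low modes after Grimme, 1 atm) above the complex of the two partners at ωB97M-V/def2-TZVP//B3LYP-D3(BJ)/def2-SVP in the gas phase came out 8.6 kcal/mol too high.

The saddle point has a single imaginary frequency of 800i cm-1, and the path runs in one stage. Beyond the saddle point comes a reaction energy in free energy (low modes after Grimme, 1 atm) between the minima at the two ends of the path at ωB97M-V/def2-TZVP//B3LYP-D3(BJ)/def2-SVP in the gas phase that comes to -13.4 kcal/mol.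

What goes into the climb? The electronic distortion energy of partner A at B3LYP-D3(BJ)/def2-SVP in the gas phase, 22.9 kcal/mol, and that of partner B, 22.1 kcal/mol, are about the same. Next to these stands an electronic interaction energy of -46.2 kcal/mol between the two distorted partners at the transition state at B3LYP-D3(BJ)/def2-SVP in the gas phase. The orbitals of the separate partners offer two pairings, and the gap from the HOMO of partner A to the LUMO of partner B at B3LYP-D3(BJ)/def2-SVP, 6.9 eV, and the gap from the HOMO of partner B to the LUMO of partner A at B3LYP-D3(BJ)/def2-SVP, 6.9 eV, are about the same.

On to the geometry, one bond at a time. For the bond to O6, the alcohol end of the path has H4-O6 measuring 0.97 Å at the product end of the path, and the optimised saddle point has H4-O6 measuring 1.34 Å at the transition state. The forecast of 1.50 Å for H4-O6 came out 0.16 Å too long.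

For the bond to C5, the same end of the path has H1-C5 measuring 1.11 Å at the product end of the path, and the saddle point has H1-C5 measuring 1.37 Å at the transition state. The forecast of 1.48 Å for H1-C5 came out 0.11 Å too long.

The two bonds of partner A are next. The path starts with H4-N4 measuring 1.02 Å at the reactant end of the path and arrives at H4-N4 measuring 1.16 Å at the transition state. On the boron side it starts with B1-H1 measuring 1.23 Å at the reactant end of the path and arrives at B1-H1 measuring 1.38 Å at the transition state.

Where does the charge go? Bond orders are Wiberg bond orders in the IAO basis and charges are IAO charges, at B3LYP-D3(BJ)/def2-SVP. Between the partners, partner A has given up 0.25 e of charge at the transition state, and partner B has taken up 0.25 e of charge at the transition state. Atom by atom, B1 starts with a charge of -0.35 e on B1 at the reactant end of the path and arrives at a charge of -0.15 e on B1 at the transition state. O6 starts with a charge of -0.43 e on O6 at the reactant end of the path and arrives at a charge of -0.56 e on O6 at the transition state. H1 starts with a charge of -0.07 e on H1 at the reactant end of the path and arrives at a charge of 0.04 e on H1 at the transition state.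

Then the bond orders at the saddle point. On the ketone side, the bond order of H1-C5 at the transition state, 0.44, is larger than that of H4-O6, 0.31. On the side of partner A, the bond order of H4-N4 at the transition state, 0.58, is larger than that of B1-H1, 0.49. The two remaining bonds show a bond order of 1.32 for C5-O6 at the transition state and a bond order of 0.94 for B1-N4.

Last question for these notes: how far has each bond come? Take the two bonds at H4. H4-O6 has made 36% of its change in bond order, and H4-N4 has made 36% of its change in bond order. At the transition state, H4-O6 and H4-N4 are about equally far along. Now the two bonds at H1. H1-C5 has made 47% of its change in bond order at the transition state, and B1-H1 has made 49% of its change in bond order. B1-H1 and H1-C5 are about equally far along at the transition state. On average the four forming and breaking bonds stand at 42% of their change in bond order at the transition state. The blind forecast that the transition state would be central holds: this is a central transition state.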